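On seeing the structures the forecaster thought of the five-membered ring that should close: `Fc1ccc(/[CH:7]=[S+:6]/[O-:8])cc1.CS[CH:1]=[CH2:2]>>CS[C@@H:1]1[C@H:7](c2ccc(F)cc2)[S:6][O:8][CH2:2]1`. As drawn, from left to right, this step is a 1,3-dipolar cycloaddition of a sulfine (a thiocarbonyl oxide) to an alkene. Partner A is `[O-:8]/[S+:6]=[CH:7]/c1ccc(F)cc1`, which bears S6, C7 and O8, and partner B is `[CH2:2]=[CH:1]SC`, which bears C1 and C2. In the drawing, C7 bears the aryl ring with its fluorine, C1 bears the methylthio group, and C2 is the methylene end of the alkene. O8 carries the formal negative charge and S6 the formal positive one. C7-C1 and O8-C2 are the two bonds that form. The ring of the product runs from C1 through C7, S6, O8 and C2 back to C1. C7-S6 drops to a single bond, and C1-C2 drops to a single bond.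

The forecaster judged the frontier match of this orientation to be imperfect, since C7 would bond to the substituted carbon C1. The forecaster argued that the best-matched orbital lobes should be those of the carbon-carbon bond. C7-C1 was expected to be the shorter of the two forming bonds. The forecaster pictured the sulfine oxygen as weakly polarized (mistakenly, since it is the negative end of a strongly polar bond to sulfur) and less committed. O8-C2 was therefore expected to be the longer one. The forecaster assumed an entropy penalty for uniting two molecules in the gas phase. That penalty should come on top of an enthalpic barrier. The transition state should be central.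

The path runs in one stage. The optimised structure of the saddle point has C7-C1 measuring 2.35 Å at the transition state. The forecast of 2.22 Å for C7-C1 was 0.13 Å too short, which counts as a hit. The oxygen end of the ring shows O8-C2 measuring 1.98 Å. The forecast of 2.40 Å for O8-C2 was 0.42 Å too long. The ring product has C7-C1 measuring 1.57 Å at the product end of the path and O8-C2 measuring 1.42 Å.

The next question is how far the bonds have come. Charges are IAO charges and bond orders are Wiberg bond orders in the IAO basis, at B3LYP-D3(BJ)/def2-SVP. The forming bonds carry a bond order of 0.31 for C7-C1 at the transition state and a bond order of 0.43 for O8-C2. The bonds already present in the partners show a bond order of 1.24 for C7-S6, a bond order of 1.46 for C1-C2 and a bond order of 1.10 for O8-S6. C7-C1 has made 33% of its change in bond order, and O8-C2 has made 43% of its change in bond order. On average the two forming bonds stand at 38% of their change in bond order. The saddle point has a synchronicity of 0.86 at the transition state. On its place along the path, the blind forecast that the transition state would be central does not hold: the saddle point is early.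

The frontier orbitals of the two molecules come next. Partner A has the HOMO of partner A at -6.3 eV at B3LYP-D3(BJ)/def2-SVP and the LUMO of partner A at -2.7 eV at B3LYP-D3(BJ)/def2-SVP. Partner B has the HOMO of partner B at -5.8 eV at B3LYP-D3(BJ)/def2-SVP and the LUMO of partner B at 0.1 eV at B3LYP-D3(BJ)/def2-SVP. The gap from the HOMO of partner A to the LUMO of partner B at B3LYP-D3(BJ)/def2-SVP, 6.3 eV, is larger than the gap from the HOMO of partner B to the LUMO of partner A at B3LYP-D3(BJ)/def2-SVP, 3.1 eV. Charge also moves between the two molecules. Partner B has given up 0.14 e of charge at the transition state, and partner A has taken up 0.14 e of charge at the transition state.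

Energies close the account. Here barriers are counted from the separated molecules; unless something else is named they are given in free energy (harmonic, 1 atm), in the gas phase, at ωB97M-V/def2-TZVP//B3LYP-D3(BJ)/def2-SVP. Over the whole step the calculation gives a reaction energy of -14.3 kcal/mol in free energy (harmonic, 1 atm) between the separate, relaxed molecules of the two sides at ωB97M-V/def2-TZVP//B3LYP-D3(BJ)/def2-SVP in the gas phase. Reaching the saddle point requires both molecules to distort. The electronic distortion energy of partner B at B3LYP-D3(BJ)/def2-SVP in the gas phase, 8.6 kcal/mol, is smaller than that of partner A, 12.6 kcal/mol. Against that distortion stands an electronic interaction energy of -15.7 kcal/mol between the two distorted partners at the transition state at B3LYP-D3(BJ)/def2-SVP in the gas phase. On the electronic surface the saddle point comes out with a 5.6 kcal/mol barrier in electronic energy above the separated molecules at B3LYP-D3(BJ)/def2-SVP in the gas phase. Two continuum media bear on the climb. Going from the gas phase to the SMD (solvation model based on density) continuum model of acetonitrile at B3LYP-D3(BJ)/def2-SVP, in electronic energy, raises the barrier, counted from the separated molecules, by 2.4 kcal/mol. Going from the gas phase to the SMD (solvation model based on density) continuum model of toluene at B3LYP-D3(BJ)/def2-SVP, in electronic energy, raises the barrier, counted from the separated molecules, by 1.6 kcal/mol. What remains is the height of the free-energy barrier across the levels of theory. On the geometries optimised at B3LYP-D3(BJ)/def2-SVP, the saddle point's and those of the minima on both sides, the barrier in free energy (harmonic, 1 atm) above the separated molecules in the gas phase comes to 21.8 kcal/mol at B3LYP-D3(BJ)/def2-SVP, 31.1 kcal/mol at B3LYP-D3(BJ)/def2-TZVP, 21.2 kcal/mol at PBE0-D3(BJ)/def2-SVP, 30.4 kcal/mol at ωB97X-D/6-311+G(d,p) and 33.9 kcal/mol at ωB97M-V/def2-TZVP. The blind forecast of 27.5 kcal/mol for the barrier in free energy (harmonic, 1 atm) above the separated molecules at ωB97M-V/def2-TZVP//B3LYP-D3(BJ)/def2-SVP in the gas phase was 6.4 kcal/mol too low.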